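`[CH2:4]=[S+:3][O-:1].C[C:6](C)=[CH:9]C(=O)C(F)(F)F>>C[C:6]1(C)[CH2:4][S:3][O:1][C@H:9]1C(=O)C(F)(F)F`

`[CH2:4]=[S+:3][O-:1].C[C:6](C)=[CH:9]C=O>>C[C:6]1(C)[CH2:4][S:3][O:1][C@@H:9]1C=O`

The pair shown is made of two reactions of a single class: from left to right as drawn, a 1,3-dipolar cycloaddition of a sulfine (a thiocarbonyl oxide) to an alkene each time.

The left-hand side of the trifluoroacetyl member and that of the formyl member hold the same sulfine: its methylene carbon C4 is double-bonded to the positively charged S3, and S3 is bonded to the negatively charged O1. Beside the sulfine stands, in each member, an alkene with a double bond between C6 and C9; C6 carries two methyl groups, and C9 carries one hydrogen and a carbonyl group. The right-hand side of each member is one neutral molecule, a five-membered ring that runs through C6, C4, S3, O1 and C9. This ring has two bonds that the left-hand side lacks: C4-C6 and O1-C9. C4-S3 drops to a single bond. C6-C9 drops to a single bond. The one group that is changed stands on C9, an atom whose bonds change: the trifluoroacetyl group in the trifluoroacetyl member, the formyl group in the formyl member. On the left-hand side C9 is an alkene carbon; on the right-hand side it is the ring carbon bonded to O1 and C6. The two groups differ at their carbonyl carbon, directly attached to C9, which bears a trifluoromethyl group in the trifluoroacetyl member and a hydrogen in the formyl member, two bonds from C9.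

Reactants and products keep their gas-phase structures, and the solvent model is applied to these in a single-point calculation; two reaction energies within 1.0 kcal/mol of each other are too close to call; otherwise the more negative one is named as the lower; neither the kind of energy nor the level changes: each number is an electronic reaction energy at B3LYP-D3(BJ)/def2-SVP; for both members the reaction energy is taken between the separate, relaxed molecules of the two sides, right-hand side less left-hand side.

In the gas phase the trifluoroacetyl member shows a reaction energy of -36.9 kcal/mol, the formyl member one of -38.2 kcal/mol: a difference of 1.3 kcal/mol, and the formyl member lies lower.

For the reaction energy in a conductor-like polarizable continuum model of toluene the calculation returns -35.0 kcal/mol for the trifluoroacetyl member and -36.2 kcal/mol for the formyl member; the formyl member's reaction energy is the lower of the two, by 1.2 kcal/mol.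

The difference, the formyl member's reaction energy less the trifluoroacetyl member's, is itself a reaction energy: that of a formal exchange, the formyl member's reaction run forwards and the trifluoroacetyl member's run backwards.

On going from the gas phase to the conductor-like model of toluene the reaction energy of the trifluoroacetyl member shifts by +1.9 kcal/mol, the one of the formyl member by +2.0 kcal/mol; the difference reads -1.3 kcal/mol in the gas phase and -1.2 kcal/mol in the conductor-like model of toluene and so changes by 0.1 kcal/mol.

From 376 reactions of this class 480 pairs were formed and counted: by size, reaction energies shift by 1.8 kcal/mol in the median and differences change by 0.3 kcal/mol; eight in ten differences change by no more than 0.5 kcal/mol; a lower member can be named in the gas phase in 374 pairs: in the conductor-like model of toluene the same member is lower in 364, the other in none, and the call is too close in 10; this pair was itself counted.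

Given a further pair from this class, take the difference in the conductor-like model of toluene to be its value in the gas phase: within 0.5 kcal/mol of that value eight times out of ten; in 364 of the 374 ranked pairs the lower member stays the same; single reaction energies are shifted at least twice as much, 1.8 kcal/mol against 0.3 kcal/mol in the median; whether the continuum model is right in itself, these counts do not say.

The rule, applied to this pair, misses by 0.1 kcal/mol, within the 0.5 kcal/mol allowed; in the gas phase as in the conductor-like model of toluene, the lower reaction energy belongs to the formyl member.

How often such an estimate holds was counted on some computed cases of the class; for further cases it may hold less often.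

The def2-SVP basis is too small for the bonds of oxidised sulfur. The gas-phase reaction energies are better taken from ωB97M-V/def2-TZVP, which on the same geometries gives -28.4 kcal/mol for the trifluoroacetyl member and -31.2 kcal/mol for the formyl member.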